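On the nucleophilic side of `C1[C@H]2C(C(=O)c3c(cccc3C)O)=CCCC[N:5]2CC1.C[CH2:8][Br:1]>>Cc1cccc(O)c1C(=O)C1=CCCC[N@+:5]2([CH2:8]C)CCC[C@@H]12.[Br-:1]`, N5 is bonded to three carbons and carries no hydrogen. One of those carbons is the ring-fusion carbon, which also bears the alkene with its ketone group; the aryl ring on that ketone carries a methyl and a hydroxyl group. On the other side, C8 is the methylene carbon of the bromoethane, with a methyl group and Br1 attached. The change drawn is an SN2 attack on an alkyl halide by a tertiary amine. N5-C8 forms and C8-Br1 breaks. The two reactants are neutral, whereas the products are a cation with its positive charge on N5 and a bromide anion.

The forecaster reasoned that turning two neutral molecules into a cation and an anion would make the step costly. It expected a late transition state with charge transfer present. The forecaster judged that the ring-fusion setting of N5 would raise the barrier somewhat, and that the methyl group on C8 would do the same. The forecaster reasoned that joining two molecules into one would add a further cost in free energy. The forecaster expected a stretched C8-Br1 and a fairly short N5-C8 at that late transition state.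

The drawn species provide the reference lengths: the bromoethane has C8-Br1 of length 1.96 Å at the reactant end, and the cation has N5-C8 of length 1.52 Å at the end of the path. How long are the two bonds at the saddle point? The calculation finds 2.16 Å for N5-C8 and 2.51 Å for C8-Br1 at the transition state. For the forming bond, the guess of 2.03 Å for N5-C8 ended up 0.13 Å too short. The forecast of 2.58 Å for C8-Br1 ended up 0.07 Å too long. The optimised structure has an angle N5-C8-Br1 of 163° at the transition state.

How far has each bond changed? GFN2-xTB gave the Wiberg bond orders and the charges. In these terms, the structure has N5-C8 with a bond order of 0.29 in the transition structure and C8-Br1 with a bond order of 0.55. These bond orders, like the lengths, put the transition state earlier than the forecaster expected. Which partner gives electrons? The substrate has given up charge at the saddle point, and the bromoethane has taken up charge at the saddle point.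

How high is the step? The source of the coordinates and energies is a neural network potential, OrbMol v2. Counting starts at the separated molecules, with gas-phase free energy (low modes after Grimme, at 298 K and 1 atm), unless noted. For this step, the calculation gives a barrier that comes to 31.3 kcal/mol. The blind forecast of 33.0 kcal/mol for the barrier ended up 1.7 kcal/mol too high. The barrier belongs to a single initial conformer. The potential approximates ωB97M-V/def2-TZVPD.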